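In the reaction `C1CC([C@@H:3]2[O:1][O:7][O:5][CH2:4]2)C1>>[O:5]=[CH2:4].C1CC(/[CH:3]=[O+:1]\[O-:7])C1`, a cyclobutyl group and one hydrogen sit on C3, and C4 is a methylene end. As drawn, from left to right, this step is a cycloreversion of a primary ozonide to a carbonyl oxide and a carbonyl compound. The reactant `C1CC([C@H:3]2[CH2:4][O:5][O:7][O:1]2)C1` is a five-membered ring of two carbons and three oxygens, with C3 bonded to C4 and the chain of O1, O7 and O5 linking the two carbons from C3 through O1 to C4 through O5. C3 is a stereocentre. C3-C4 breaks and O7-O5 breaks, which opens the ring into two molecules. In formaldehyde `[CH2:4]=[O:5]`, O5-C4 rises to a double bond. In the carbonyl oxide `[O-:7]/[O+:1]=[CH:3]\C1CCC1`, C3-O1 rises to a double bond. O1 now bears a formal positive charge, and O7, at the end of the chain, bears a formal negative charge and is drawn cis to the cyclobutyl group. Electronic energies in the gas phase, barriers from the reactant at its lowest located minimum; both levels on geometries from B3LYP-D3(BJ)/def2-SVP. This step's barrier reads 27.9 kcal/mol at M06-2X/def2-TZVP and 26.5 kcal/mol at ωB97M-V/def2-TZVP, a move by -1.4 kcal/mol. Its class, 31 steps computed alike, has a median of -1.4 kcal/mol for that change, with eight of ten from -1.8 kcal/mol to -1.3 kcal/mol: this step lies inside that span. For a next step of this class computed alike, add the class's median to its barrier at M06-2X/def2-TZVP and allow 0.4 kcal/mol either way for the barrier at ωB97M-V/def2-TZVP: it held in eight of ten or more of these steps. If nothing is added, this step's barrier at M06-2X/def2-TZVP is 1.4 kcal/mol off the one at ωB97M-V/def2-TZVP; once the median is added the distance is 0.0 kcal/mol (the sum: 26.5 kcal/mol): within the allowance. This step is itself among the 31 steps counted. ωB97M-V/def2-TZVP puts the barriers of this class too high, and here B3LYP-D3(BJ)/def2-SVP happens to be the better guide: in the gas phase it gives this step an electronic barrier of 17.4 kcal/mol above the reactant at its lowest located minimum.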